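Let us read this one straight off the drawing. The starting material is `CC1C=[N:9][C:2](=O)[CH:4]=[C:3]1O`, a ring of six atoms. Look at who sits where. N9 is doubly bonded to a ring carbon on one side and singly bonded to C2 on the other. C2 carries a carbonyl oxygen. C4 comes next, with one hydrogen, and it is doubly bonded to C3. C3 bears a hydroxyl group and is joined to the ring carbon that carries the methyl group.

Now look at the product, `CC1C=[N:9][C:3]1(O)[CH:4]=[C:2]=O`. What is different? N9 has moved from one carbon to another. The C2-N9 bond breaks, and the C3-N9 bond forms. That leaves a ring of four atoms that holds N9, C3, the methyl-bearing carbon and the carbon doubly bonded to N9. C3 keeps its hydroxyl group and now carries a side chain. In that chain C3-C4 drops to a single bond, and C2-C4 rises to a double bond, so C2 ends up doubly bonded both to C4 and to its oxygen. The reacting atoms N9, C2, C4 and C3 form a ring of four atoms in the transition state.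

So what do you need to ask? How high does the energy go? Where on the path does the transition state lie? And where do C2-N9 and C3-N9 stand at points on either side of it?

Two conventions come in here. For the energies, barriers are counted from the minimum at the reactant end of the path; unless something else is named they are given in electronic energy, in the gas phase, at B3LYP-D3(BJ)/def2-SVP. For the bonds, the bond orders are of Wiberg's kind, in the IAO basis and the charges are IAO charges.

Start on the reactant side and keep your eye on N9 and its two carbon partners, C2 and C3. The calculation finds that 24% into the stretch of the path in which the bonds change, the electronic energy at B3LYP-D3(BJ)/def2-SVP in the gas phase stands at 57.8 kcal/mol above the minimum at the reactant end of the path; C3-N9 is 2.40 Å long (bond order 0.02), C2-N9 is 1.76 Å long (0.72).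

Where is each of these two bonds at the midpoint of its change? According to the calculation, C2-N9 is half changed at 39% of the stretch of the path in which the bonds change, and C3-N9 is half changed at 55% of that stretch.

Where is the top? In the calculation, the transition state comes at 50% of that stretch, and judged by how far the bond changes have come, the transition state is central. How high is it? The calculation gives a 78.5 kcal/mol barrier in electronic energy above the minimum at the reactant end of the path at B3LYP-D3(BJ)/def2-SVP in the gas phase. On the same geometries, the second method gives a 79.6 kcal/mol barrier in electronic energy above the minimum at the reactant end of the path at ωB97M-V/def2-TZVP//B3LYP-D3(BJ)/def2-SVP in the gas phase.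

Does anything interrupt the path between the two ends? By the calculation, the path has a single stage.

Now move over to the product side and look at the same two distances from N9 once again. The calculation finds that 77% into the stretch of the path in which the bonds change, the electronic energy at B3LYP-D3(BJ)/def2-SVP in the gas phase stands at 65.2 kcal/mol above the minimum at the reactant end of the path; C3-N9 is 1.84 Å long (bond order 0.74), C2-N9 is 2.22 Å long (0.11).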